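Which bonds have to be made and broken, and between which labelled atoms, can be read from the reaction as drawn: `[N-:6]=[N+:1]=[O:3].COB(OC)/[CH:4]=[CH:9]/C>>COB(OC)[C@@H:4]1[O:3][N:1]=[N:6][C@H:9]1C`. As drawn, from left to right, this step is a 1,3-dipolar cycloaddition of nitrous oxide to an alkene.

The left side holds two molecules. Nitrous oxide, `[N-:6]=[N+:1]=[O:3]`, is an open chain of three atoms, N6, N1 and O3, with N1 in the centre; it is drawn with two double bonds, a formal positive charge on N1 and a formal negative charge on N6. The alkene, `COB(OC)/[CH:4]=[CH:9]/C`, carries a boron atom on C4 and a methyl group on C9, and these two substituents stand trans across the C4-C9 double bond. The boron atom bears two methoxy groups, and each alkene carbon bears one hydrogen. The right side holds one molecule, `COB(OC)[C@@H:4]1[O:3][N:1]=[N:6][C@H:9]1C`, a neutral ring of five atoms: O3, N1, N6, C9 and C4. Two bonds are new on this side: O3-C4 joins the oxygen end of the chain to the boron-bearing carbon, and N6-C9 joins the nitrogen end to the methyl-bearing carbon. No bond is gone altogether. O3-N1 drops to a single bond, and C4-C9 drops to a single bond. Within the ring, N1 and N6 share its one double bond, and C4 and C9 are drawn as stereocentres.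

By reaction energy is meant the difference between the separate, relaxed molecules of the two sides; the geometries come from B3LYP-D3(BJ)/def2-SVP and stay the same at both levels; all energies are electronic energies in the gas phase. This step's reaction energy reads -5.7 kcal/mol at B3LYP-D3(BJ)/def2-SVP and -9.7 kcal/mol at ωB97M-V/def2-TZVP: the reaction energy shifts by -4.0 kcal/mol. Within the class, over 284 counted steps, the median shift is -4.8 kcal/mol, with eight of ten between -6.0 kcal/mol and -3.9 kcal/mol; this step, one of those counted, lies inside that span. Given a further step of the class, its reaction energy at B3LYP-D3(BJ)/def2-SVP less 4.8 kcal/mol stands for the one at ωB97M-V/def2-TZVP, allowing 1.2 kcal/mol, as far as that span reaches from the median; such a margin covers the move from one level to the other and says nothing of the error left at the second. Applied to this step, the rule turns -5.7 kcal/mol into -10.5 kcal/mol (less 4.8 kcal/mol), against -9.7 kcal/mol at ωB97M-V/def2-TZVP, a gap of 0.8 kcal/mol, inside the margin; without the median shift the two values lie 4.0 kcal/mol apart.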